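Look at the reaction as drawn: `FC(F)(F)[C:7]#[N+:1][S-:8].C/[N:3]=[CH:4]/CCC#N>>C[N:3]1[S:8][N:1]=[C:7](C(F)(F)F)[C@@H:4]1CCC#N`. What sits on the reacting atoms? C7 carries a trifluoromethyl group and is bonded to N1, which is bonded to S8; as drawn, N1 bears a formal plus charge and S8 a formal minus charge. In the other molecule, N3 carries a methyl group, while C4 carries one hydrogen and a chain of two methylene units ending in a cyano group. Partner A is `FC(F)(F)[C:7]#[N+:1][S-:8]`, which bears N1, C7 and S8, and partner B is `C/[N:3]=[CH:4]/CCC#N`, which bears N3 and C4. As drawn, from left to right, this step is a 1,3-dipolar cycloaddition of a nitrile sulfide to an imine. This way round is one of two ways in which these two partners could add; calculation alone does not settle which way such partners take in an experiment.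

Now you ask which bonds change. Two bonds form, C7-C4 and S8-N3. C4-N3 drops to a single bond, and C7-N1, drawn triple on the left, is drawn double on the right. The product as drawn holds a ring of five atoms. So what do you want to know? How far has each new bond come at the transition state, how do the two partners share the work, and how high is the climb?

By bond order is meant the Wiberg bond order in the IAO basis, by charge the IAO charge, at B3LYP-D3(BJ)/def2-SVP. At the saddle point the reacting atoms form a ring of five atoms, and the optimised structure has C7-C4 at 2.16 Å and S8-N3 at 2.62 Å at the transition state. For scale, you can set beside them C7-C4 measuring 1.53 Å at the product end of the path and S8-N3 measuring 1.75 Å. How far have the new bonds come? C7-C4 has covered 33% of the way to its product bond order at the transition state, and S8-N3 has covered 26% of the way to its product bond order. The two forming bonds have made 30% of their change in bond order on average. What about C7-N1, C4-N3 and N1-S8 at that point? There you find a bond order of 2.07 for C7-N1, a bond order of 1.64 for C4-N3 and a bond order of 1.34 for N1-S8. Where between reactant and product does this lie? The transition state is early, and the path runs in one stage.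

Which pairing of frontier orbitals lies closer? In the calculation, the gap from the HOMO of partner A to the LUMO of partner B at B3LYP-D3(BJ)/def2-SVP, 6.6 eV, is larger than the gap from the HOMO of partner B to the LUMO of partner A at B3LYP-D3(BJ)/def2-SVP, 5.5 eV. And what charge do the partners carry at the saddle point? Each is close to neutral in the computed structure, with a net charge of 0.01 e on partner A at the transition state and a net charge of -0.01 e on partner B at the transition state.

Now for the energies. Here the level is ωB97M-V/def2-TZVP//B3LYP-D3(BJ)/def2-SVP in the gas phase, energies are told in electronic energy and a barrier is measured from the complex of the two partners, save where something else is named. How high is the climb? The calculation gives a barrier of 15.2 kcal/mol above the complex of the two partners, in electronic energy at ωB97M-V/def2-TZVP//B3LYP-D3(BJ)/def2-SVP in the gas phase. What does it cost to bend each partner into shape, and what comes back once they interact? The 16.8 kcal/mol of electronic energy to distort partner A, the 7.8 kcal/mol of electronic energy to distort partner B and the electronic interaction energy of -18.3 kcal/mol between them add up to the barrier of 6.3 kcal/mol in electronic energy above the separated molecules at B3LYP-D3(BJ)/def2-SVP in the gas phase. Where does the step end? It closes with a reaction energy that comes to -44.7 kcal/mol between the minima at the two ends of the path, in electronic energy at ωB97M-V/def2-TZVP//B3LYP-D3(BJ)/def2-SVP in the gas phase.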